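A: Start with the drawing, `c1cc([C@@H:1]([O:7][CH:9]=[CH2:5])[CH:4]=[CH2:2])ccn1`. C1 is the carbon to look at: it bears the pyridyl ring, the ether oxygen O7 and the vinyl group made of C4 and C2. On the other side of O7 sits a second vinyl group, C9 and C5.

B: And the product, `c1cc(/[CH:1]=[CH:4]/[CH2:2][CH2:5][CH:9]=[O:7])ccn1`, has an aldehyde at C9 and an alkene next to the pyridine ring. Which bonds have to change for that?

A: O7-C1 breaks and C5-C2 forms. In the drawings C9-O7 rises to a double bond, C1-C4 rises to a double bond, C5-C9 drops to a single bond, and C4-C2 drops to a single bond. The reacting atoms make a ring of six atoms at the transition state, in the boat shape.

B: What would one say from the structures alone?

A: The forecaster reasoned that the pyridyl group on C1 would take up whatever positive or radical character develops there (probably a mistake as to positive character, which this electron-poor ring is ill suited to take up). It thought that this should ease the cleavage at the oxygen and bring the barrier down, while the boat shape should push it up again. From the same argument it expected the carbon-oxygen bond to go before the new carbon-carbon bond closes. The forecaster judged that the release of energy would pull the transition state toward the reactant side and that the boat constraint would offset this, so its guess was a central one. It also expected a single passage with no intermediate.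

B: Then follow the path. What do the conventions say?

A: For the energies, what follows is electronic energy at B3LYP-D3(BJ)/def2-SVP in the gas phase wherever nothing else is named, with each barrier counted from the minimum at the reactant end of the path. For the bonds, the bond orders are of Wiberg's kind, in the IAO basis and the charges are IAO charges.

B: Where is the top, and where do the two sigma bonds stand there?

A: Look at both ends of the six-atom ring at once: 40% into the stretch of the path in which the bonds change, the electronic energy at B3LYP-D3(BJ)/def2-SVP in the gas phase stands at 27.3 kcal/mol above the minimum at the reactant end of the path; C5-C2 is 2.60 Å long (bond order 0.21), O7-C1 is 2.01 Å long (0.36).

B: That is the saddle point itself?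

A: Yes, the transition state comes at 40% of the stretch of the path in which the bonds change. On its position, the blind forecast that the transition state would be central holds: judged by how far the bond changes have come, the transition state is central.

B: And the sequence of the two bonds?

A: O7-C1 is half changed at 32% of the stretch of the path in which the bonds change, whereas C5-C2 is half changed at 63% of that stretch. The blind forecast that O7-C1 would change before C5-C2 along the path holds: along the path C5-C2 lags behind O7-C1.

B: How high is the climb, then?

A: The path's own answer is a 27.3 kcal/mol barrier in electronic energy above the minimum at the reactant end of the path at B3LYP-D3(BJ)/def2-SVP in the gas phase. A single-point energy on the same geometries yields a 35.0 kcal/mol barrier in electronic energy above the minimum at the reactant end of the path at ωB97M-V/def2-TZVP//B3LYP-D3(BJ)/def2-SVP in the gas phase. As to the height, the blind forecast of 30.0 kcal/mol for the barrier in electronic energy above the minimum at the reactant end of the path at B3LYP-D3(BJ)/def2-SVP in the gas phase came out 2.7 kcal/mol too high.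

B: Is there any stop on the way down?

A: Regarding the form of the path, the blind forecast that the path would run in one stage holds: the path runs in one stage.

B: Then show me the product end, with the new carbon-carbon bond and the old ether bond side by side.

A: Near the close of the bond changes, 99% into the stretch of the path in which the bonds change, the electronic energy at B3LYP-D3(BJ)/def2-SVP in the gas phase stands at 3.6 kcal/mol below the minimum at the reactant end of the path; C5-C2 is 1.69 Å long (bond order 0.91), O7-C1 is 2.47 Å long (0.02).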